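Begin at the reactant end of the path, before any bond has started to change. You have two molecules there, `Cc1ccc(=O)oc1` and `C#CC(F)F`, and with its reacting atoms labelled the whole step runs `C[c:2]1[cH:7][cH:1]c(=O)o[cH:4]1.FC(F)[C:3]#[CH:9]>>C[C:2]1=[CH:7][C@H:1]2C(=O)O[C@@H:4]1[CH:9]=[C:3]2C(F)F`. As drawn, from left to right, this step is a Diels-Alder reaction of a 2-pyrone with an alkyne.

What do you have in the pyrone? Walk round its ring of six atoms: C2, C7, C1, the carbonyl carbon, the ring oxygen, C4, and back to C2. Four of these are the carbons that matter here, in the chain C4, C2, C7, C1. Which of them take up the alkyne? The two ends of that chain, C1 and C4. C1 bears a hydrogen and stands next to the carbonyl carbon. C4 bears a hydrogen and stands next to the ring oxygen. The methyl group sits on C2, the neighbour of C4, and C7 carries a hydrogen.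

And the alkyne? It offers two carbons. C3 bears the difluoromethyl group, and C9 is the end carbon with its hydrogen.

Now pair the atoms up. Which goes to which? Read the product: C1 is joined to C3, and C4 is joined to C9. So C1-C3 forms and C4-C9 forms, two new bonds, and the drawn structures mark no bond as broken.

What happens to the bonds in between? C7-C2 rises to a double bond, and the methyl group stays on C2. C1-C7 drops to a single bond, and C2-C4 drops to a single bond as well. C3-C9, a triple bond in the alkyne, stands as a double bond in the product, with the difluoromethyl group on C3.

Look at the product as a whole. C1 and C4 each keep their hydrogen, and three bridges of two atoms join them: C7 and C2; C9 and C3; the ring oxygen and the carbonyl carbon. You can now say what stands at each new bond. C1-C3 links the carbon beside the carbonyl carbon to the carbon with the difluoromethyl group. C4-C9 links the carbon beside the ring oxygen to the carbon with the hydrogen.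

Counted from the complex of the two partners, the energies are electronic, at B3LYP-D3(BJ)/def2-SVP in the gas phase; how far a bond has come is measured by the share made of its change in Wiberg bond order from end to end of the path. The barrier comes to 23.1 kcal/mol, the reaction energy to -36.6 kcal/mol. The saddle point in numbers: C1-C3 2.32 Å (bond order 0.27) and C4-C9 2.16 Å (bond order 0.36). At the saddle point the two forming bonds have come 32% of their way on the mean; its class, 234 steps computed alike, has a median of 33%, with eight of ten from 31% to 35%: this step lies at the lower edge of that span, within a point of its end. Cut in two at their median reaction energy, -32.0 kcal/mol, these steps part so: the more downhill half has its saddle points at a median of 32%, the other half at 34%: in this class the bonds have come less far at the saddle points of the more downhill steps; this step is of the more downhill half. Its class beside two others computed alike, in the order of their median reaction energies; each gives that median and the median of how far the bonds have come at the saddle points: an addition of a singlet carbene to an alkyne (a cyclopropene forms), 141 steps: -64.2 kcal/mol, 26%; this step's class, 234 steps: -32.0 kcal/mol, 33%; a [2+2] cycloreversion of a 4-alkylidene beta-lactone to two ketenes, 54 steps: +24.5 kcal/mol, 57%. Within 2 points of the median of this step's class: there lie eight of ten or more of its steps, and so much a next step of the class has to allow for; less far the more downhill that next step is.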